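A: The bonds to make and break can be read from `CC[B:2](CC)[C@H:4]1[CH:3]=[CH:1][C:9](F)=[CH:6]1>>CC[B:2](CC)[C@@H:3]1[CH:4]=[CH:6][C:9](F)=[CH:1]1`: B2-C3 forms and B2-C4 breaks.

B: What does the boron carry, and what happens in the ring around it?

A: The boron carries two ethyl groups and is bonded to C4 of a five-membered carbon ring, and fluorine is bonded to C9. C3 and C4 are ring neighbours. On the left of the drawing, C3-C1 and C9-C6 are double bonds. On the right, C3-C1 drops to a single bond and C9-C6 drops to a single bond, while C4-C6 rises to a double bond and C1-C9 rises to a double bond. The step drawn here, read from left to right, is a [1,5]-sigmatropic shift of a boryl group around a cyclopentadiene ring. The two sides of this step are mirror images of one molecule, which a drawing without stereo marks does not show: the step is degenerate.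

B: Where were the structures found? How high is the barrier there, and what becomes of that number at other levels?

A: The saddle point and the minima on both sides were optimised at B3LYP-D3(BJ)/def2-SVP in the gas phase, and every other level is a single point on those geometries. Energies are given in electronic energy at B3LYP-D3(BJ)/def2-SVP in the gas phase and a barrier is counted from the reactant at its lowest located minimum, unless something else is named. The calculation gives a 6.1 kcal/mol barrier in electronic energy above the reactant at its lowest located minimum at B3LYP-D3(BJ)/def2-SVP in the gas phase. For the two ends of the step it has a reaction energy of 0.0 kcal/mol in electronic energy between the reactant and the product, each at its lowest located minimum at B3LYP-D3(BJ)/def2-SVP in the gas phase.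

B: Take the dispersion term away. What does B3LYP/def2-SVP give on those geometries?

A: On those geometries the calculation has a 6.3 kcal/mol barrier in electronic energy above the reactant at its lowest located minimum at B3LYP/def2-SVP//B3LYP-D3(BJ)/def2-SVP in the gas phase. Beside it stands a reaction energy of 0.0 kcal/mol in electronic energy between the reactant and the product, each at its lowest located minimum at B3LYP/def2-SVP//B3LYP-D3(BJ)/def2-SVP in the gas phase. At B3LYP-D3(BJ)/def2-SVP, in electronic energy, the D3(BJ) dispersion term moves the barrier, counted from the reactant at its lowest located minimum, by 0.2 kcal/mol: the two values count as about the same.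

B: Now keep the basis set and change the functional. What comes out at ωB97X-D/def2-SVP?

A: On the same geometries there is a 5.7 kcal/mol barrier in electronic energy above the reactant at its lowest located minimum at ωB97X-D/def2-SVP//B3LYP-D3(BJ)/def2-SVP in the gas phase. For the ends of the step there is a reaction energy of 0.0 kcal/mol in electronic energy between the reactant and the product, each at its lowest located minimum at ωB97X-D/def2-SVP//B3LYP-D3(BJ)/def2-SVP in the gas phase. Set against B3LYP-D3(BJ)/def2-SVP, ωB97X-D/def2-SVP//B3LYP-D3(BJ)/def2-SVP moves the barrier, counted from the reactant at its lowest located minimum, by 0.4 kcal/mol: the two values count as about the same; both barriers are in electronic energy in the gas phase.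

B: Same functional, other basis set: what about ωB97X-D/def2-TZVP?

A: Here the calculation arrives at a 6.3 kcal/mol barrier in electronic energy above the reactant at its lowest located minimum at ωB97X-D/def2-TZVP//B3LYP-D3(BJ)/def2-SVP in the gas phase. The two ends are separated by a reaction energy of 0.0 kcal/mol in electronic energy between the reactant and the product, each at its lowest located minimum at ωB97X-D/def2-TZVP//B3LYP-D3(BJ)/def2-SVP in the gas phase. Set against B3LYP-D3(BJ)/def2-SVP, ωB97X-D/def2-TZVP//B3LYP-D3(BJ)/def2-SVP moves the barrier, counted from the reactant at its lowest located minimum, by 0.2 kcal/mol: the two values count as about the same; both barriers are in electronic energy in the gas phase.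

B: One name remains, PBE0-D3(BJ)/def2-TZVP. What comes out there on the same geometries?

A: On those geometries the calculation comes to a 4.2 kcal/mol barrier in electronic energy above the reactant at its lowest located minimum at PBE0-D3(BJ)/def2-TZVP//B3LYP-D3(BJ)/def2-SVP in the gas phase. Next to it comes a reaction energy of 0.0 kcal/mol in electronic energy between the reactant and the product, each at its lowest located minimum at PBE0-D3(BJ)/def2-TZVP//B3LYP-D3(BJ)/def2-SVP in the gas phase. Set against B3LYP-D3(BJ)/def2-SVP, PBE0-D3(BJ)/def2-TZVP//B3LYP-D3(BJ)/def2-SVP lowers the barrier, counted from the reactant at its lowest located minimum, by 1.9 kcal/mol; both barriers are in electronic energy in the gas phase.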